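`COC(=O)[CH:8]=[N+:2]=[N-:9].FC(F)(F)[N:5]=[CH2:6]`

The bonds to be made are C8-C6 and N9-N5, and the reaction as drawn places them: `COC(=O)[CH:8]=[N+:2]=[N-:9].FC(F)(F)[N:5]=[CH2:6]>>COC(=O)[C@H:8]1[N:2]=[N:9][N:5](C(F)(F)F)[CH2:6]1`. As drawn, from left to right, this step is a 1,3-dipolar cycloaddition of a diazo compound to an imine. The diazo compound `COC(=O)[CH:8]=[N+:2]=[N-:9]` carries the ester group on C8, and its chain runs from C8 through N2 to N9. The imine `[CH2:6]=[N:5]C(F)(F)F` carries the trifluoromethyl group on N5, and C6 is a methylene end. Joining C8 to C6 and N9 to N5 closes a ring from C8, N2, N9, N5 and C6, five atoms in all. On the drawn structures, no bond breaks outright: C8-N2 drops to a single bond, and C6-N5 drops to a single bond. N2-N9 is drawn double on both sides. The transition state between these ends has its reacting atoms in a ring of five atoms, and its ester carbonyl group is s-trans to the reacting C8-N2 double bond.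

How high does that transition state stand above the two separated molecules? Is that height one number, or does it move with the kind of energy quoted? Unless something else is named, an energy here is an electronic energy at ωB97M-V/def2-TZVP on geometries from B3LYP-D3(BJ)/def2-SVP in the gas phase, and a barrier is counted from the separated molecules. In the bare electronic energy, the transition state carries a barrier of 13.6 kcal/mol in electronic energy above the separated molecules at ωB97M-V/def2-TZVP//B3LYP-D3(BJ)/def2-SVP in the gas phase. With the zero-point energy of the vibrations included, the figure becomes a barrier of 14.8 kcal/mol in electronic energy with zero-point energy above the separated molecules at ωB97M-V/def2-TZVP//B3LYP-D3(BJ)/def2-SVP in the gas phase. Going from electronic energy to electronic energy with zero-point energy at B3LYP-D3(BJ)/def2-SVP in the gas phase raises the barrier, counted from the separated molecules, by 1.2 kcal/mol.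

The enthalpy of activation is the difference in enthalpy between the transition state and the reactants, which takes in zero-point energy, thermal energy and the pressure-volume term. For this step the calculation gives a barrier of 14.3 kcal/mol in enthalpy above the separated molecules at ωB97M-V/def2-TZVP//B3LYP-D3(BJ)/def2-SVP in the gas phase. Going from electronic energy to enthalpy at B3LYP-D3(BJ)/def2-SVP in the gas phase moves the barrier, counted from the separated molecules, by 0.7 kcal/mol, which counts as about the same.

Free energy is the next kind on the way. In the harmonic treatment, the transition state carries a barrier of 27.4 kcal/mol in free energy (harmonic, 1 atm) above the separated molecules at ωB97M-V/def2-TZVP//B3LYP-D3(BJ)/def2-SVP in the gas phase. Going from electronic energy to free energy (harmonic, 1 atm) at B3LYP-D3(BJ)/def2-SVP in the gas phase raises the barrier, counted from the separated molecules, by 13.8 kcal/mol. A separate treatment of the low modes leads to a barrier of 28.5 kcal/mol in free energy (low modes after Grimme, 1 atm) above the separated molecules at ωB97M-V/def2-TZVP//B3LYP-D3(BJ)/def2-SVP in the gas phase. Going from electronic energy to free energy (low modes after Grimme, 1 atm) at B3LYP-D3(BJ)/def2-SVP in the gas phase raises the barrier, counted from the separated molecules, by 14.9 kcal/mol. The standard state is the final setting to turn. The harmonic free energy then reaches a barrier of 25.5 kcal/mol in free energy (harmonic, 1 M) above the separated molecules at ωB97M-V/def2-TZVP//B3LYP-D3(BJ)/def2-SVP in the gas phase, and the low-mode free energy reaches a barrier of 26.6 kcal/mol in free energy (low modes after Grimme, 1 M) above the separated molecules at ωB97M-V/def2-TZVP//B3LYP-D3(BJ)/def2-SVP in the gas phase.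

Where does the step lead once the ring has closed? The step shows a -14.9 kcal/mol reaction energy in electronic energy between the minima at the two ends of the path at ωB97M-V/def2-TZVP//B3LYP-D3(BJ)/def2-SVP in the gas phase. The path has a -10.1 kcal/mol reaction energy in electronic energy between the minima at the two ends of the path at B3LYP-D3(BJ)/def2-SVP in the gas phase.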